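On the left of `[CH:5]#[N+:2][CH2-:4].CO/[CH:6]=[CH:1]/[N+](=O)[O-]>>CO[C@H:6]1[CH2:4][N:2]=[CH:5][C@@H:1]1[N+](=O)[O-]`, C1 of the alkene carries a nitro group and C6, the other carbon of its double bond, carries a methoxy group; these two groups are drawn on opposite sides of that double bond. In the other reactant, `[CH:5]#[N+:2][CH2-:4]`, N2 is drawn with a formal plus charge and the methylene carbon C4 with a formal minus charge, and C5 is the hydrogen-bearing end of the triple bond. As drawn, from left to right, this step is a 1,3-dipolar cycloaddition of a nitrile ylide to an alkene. The product side is one molecule, `CO[C@H:6]1[CH2:4][N:2]=[CH:5][C@@H:1]1[N+](=O)[O-]`, a five-membered ring with one nitrogen in it. Two bonds form. C5-C1 is new and joins the end of the triple bond to the carbon with the nitro group. C4-C6 is new and joins the methylene carbon to the carbon with the methoxy group. C1-C6 drops to a single bond. The triple bond of the reactant is a double bond in the product, inside the ring. The formal charges on N2 and C4 are gone. C1 and C6 are stereocentres in the product, and each is drawn with a defined configuration. In this class two molecules become one; a reaction energy here is the product side's energy less the reactant side's, taken between the separate, relaxed molecules of the two sides; everything here is at B3LYP-D3(BJ)/def2-SVP in the gas phase, the geometries and harmonic frequencies too. A correction of +5.6 kcal/mol leads from this step's reaction energy of -63.3 kcal/mol in electronic energy to -57.7 kcal/mol with zero-point energy. Every vibration keeps some energy even at absolute zero, its zero-point energy; where two molecules join, part of their translation and rotation turns into new vibrations, which add to the product side's zero-point energy. Across all classes, over 22,029 computed steps in which two molecules become one (none larger than 28 non-hydrogen atoms), the median of the corrections is +4.5 kcal/mol and four in five fall between +3.4 kcal/mol and +5.6 kcal/mol; without a class to go by, the estimate is the electronic reaction energy plus 4.5 kcal/mol, give or take 1.1 kcal/mol. That count is mostly of cycloadditions, though, and a whole class of any kind can lie outside its margin. Narrowed to this class (262 counted steps) the median correction is +6.1 kcal/mol and four in five fall between +5.6 kcal/mol and +6.6 kcal/mol; this step's own correction lies at the lower end of that range. To estimate the reaction energy with zero-point energy of a further step of this class, add 6.1 kcal/mol to its electronic reaction energy and allow 0.5 kcal/mol, as far as that range reaches from the median; the margins told here describe the correction's spread, not the reaction energy's accuracy. On this step, by the count of molecules alone, -63.3 kcal/mol plus 4.5 kcal/mol gives -58.8 kcal/mol, 1.1 kcal/mol from the computed -57.7 kcal/mol: inside the count's margin of 1.1 kcal/mol. With the class known, -63.3 kcal/mol plus 6.1 kcal/mol comes to -57.2 kcal/mol, which leaves 0.5 kcal/mol to the computed -57.7 kcal/mol, inside the class's margin of 0.5 kcal/mol; the nearer estimate is the class's. With the geometries unchanged, a better level, ωB97M-V/def2-TZVP, gives this step an electronic reaction energy of -70.6 kcal/mol.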